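`CC[C:5](C)=[N+:9]=[N-:4].C[C:6]#[CH:1]>>CC[C@@:5]1(C)[N:9]=[N:4][CH:1]=[C:6]1C`

`CC[C:5](C)=[N+:9]=[N-:4].CS[C:6]#[CH:1]>>CC[C@@:5]1(C)[N:9]=[N:4][CH:1]=[C:6]1SC`

One class holds both reactions shown: taken from left to right as drawn, either one is a 1,3-dipolar cycloaddition of a diazo compound to an alkyne.

A single change separates the two structures: C6 carries a methyl group in the methyl member and a methylthio group, attached through sulfur, in the methylthio member. On the left-hand side of each reaction stand two separate molecules. One is the diazo compound common to both members, in which C5 bears an ethyl and a methyl group and is doubly bonded to N9, and N9, with a positive formal charge, is doubly bonded to N4, with a negative one. The other is a terminal alkyne, whose triple bond C6-C1 joins the substituted carbon C6 to C1, which carries hydrogen. On the right-hand side stands one molecule, a five-membered ring of C5, N9, N4, C1 and C6. The right-hand side has two bonds that the left-hand side lacks, C5-C6 and N4-C1. No connection between two atoms is gone. C5-N9 drops to a single bond, C6-C1 drops to a double bond, and the formal charges on N9 and N4 are absent. The changed group sits directly on C6 on each side: on the left on an alkyne carbon, on the right on a ring carbon, where C6 holds the new bond to C5 and the double bond to C1.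

A difference of 1.0 kcal/mol or less is too close to call; above that, the lower reaction energy is the more negative or less positive one; at neither level is a structure relaxed again: reactants and products stand as optimised at B3LYP-D3(BJ)/def2-SVP; neither the kind of energy nor the medium changes: each number is an electronic reaction energy in the gas phase; one definition serves both members: right-hand side less left-hand side, taken between the separate, relaxed molecules of the two sides. At B3LYP-D3(BJ)/def2-SVP, -56.5 kcal/mol is computed as the reaction energy of the methyl member, -62.3 kcal/mol as that of the methylthio member; the methylthio member's reaction energy is the lower of the two, by 5.8 kcal/mol. The methyl member's reaction energy at B3LYP-D3(BJ)/def2-TZVP amounts to -51.5 kcal/mol, the methylthio member's to -56.7 kcal/mol; the difference comes to 5.2 kcal/mol, and the lower value belongs to the methylthio member. On paper, the methylthio member's reaction forwards and the methyl member's backwards add up to an exchange, whose energy is the methylthio member's reaction energy less the methyl member's. On going from B3LYP-D3(BJ)/def2-SVP to B3LYP-D3(BJ)/def2-TZVP the reaction energy of the methyl member shifts by +5.0 kcal/mol, the one of the methylthio member by +5.6 kcal/mol; the difference reads -5.8 kcal/mol at B3LYP-D3(BJ)/def2-SVP and -5.2 kcal/mol at B3LYP-D3(BJ)/def2-TZVP and so changes by 0.6 kcal/mol. In this class, where 329 pairs of 315 reactions are counted, the median sizes are 5.2 kcal/mol for the shift of a reaction energy and 0.6 kcal/mol for the change of a difference; in eight pairs out of ten the change stays at 1.2 kcal/mol or less; 261 pairs can be ranked at B3LYP-D3(BJ)/def2-SVP, and at B3LYP-D3(BJ)/def2-TZVP the ranking is unchanged in 228, reversed in 3 and lost, as too close, in 30; this pair was itself counted. If the pair is a new one of this class, the difference at B3LYP-D3(BJ)/def2-SVP serves as the estimate at B3LYP-D3(BJ)/def2-TZVP, to within 1.2 kcal/mol eight times out of ten; the lower member stays the lower in 228 of 261 pairs that can be ranked; single reaction energies are shifted at least twice as much, 5.2 kcal/mol against 0.6 kcal/mol in the median; agreement between the two settings is counted; the accuracy of either level is a separate matter. Held against that rule, this pair's difference changes by 0.6 kcal/mol, within the rule's 1.2 kcal/mol; the ranking is the same both times: the methylthio member lies lower at B3LYP-D3(BJ)/def2-SVP and at B3LYP-D3(BJ)/def2-TZVP.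

How often such an estimate holds was counted on some computed cases of the class; for further cases it may hold less often.

With the geometries unchanged, a better level, ωB97M-V/def2-TZVP, gives reaction energies of -59.8 kcal/mol for the methyl member and -64.3 kcal/mol for the methylthio member.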